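At the reactant end of the path no bond has started to change, and the drawing is all there is to trust. The reaction as drawn is `[CH:5]#[N+:4][CH2-:7].c1cc(C[C:6]#[CH:2])co1>>c1cc(C[C:6]2=[CH:2][CH:5]=[N:4][CH2:7]2)co1`. The step drawn here, read from left to right, is a 1,3-dipolar cycloaddition of a nitrile ylide to an alkyne.

Read the left side atom by atom. In `[CH:5]#[N+:4][CH2-:7]` the carbon C5 carries one hydrogen and a triple bond to the positively charged N4, and N4 also holds C7, a methylene carbon with a negative formal charge. In `c1cc(C[C:6]#[CH:2])co1` the terminal carbon C2 is triple-bonded to C6, and C6 carries a methylene link to a five-membered ring containing one oxygen.

Now the right side. In `c1cc(C[C:6]2=[CH:2][CH:5]=[N:4][CH2:7]2)co1` a new ring runs through C6, C2, C5, N4 and C7, and no formal charge remains. C5 and N4 are drawn with a double bond between them, and C7 is a methylene carbon of the ring. The side chain stays on C6. Two bonds form, C5-C2 and C7-C6. C2-C6 is drawn triple on the left and double on the right.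

That much the drawing grants. Energies and bond orders have to come from the calculation. The setting, unless another is named: electronic energy, B3LYP-D3(BJ)/def2-SVP, the gas phase, with a barrier measured from the complex of the two partners. By bond order is meant the Wiberg bond order in the IAO basis, by charge the IAO charge.

Where does the transition state lie? 26% of the stretch of the path in which the bonds change lies before the transition state. And how high does that saddle point stand? The calculation places it at a barrier of 11.4 kcal/mol in electronic energy above the complex of the two partners at B3LYP-D3(BJ)/def2-SVP in the gas phase. Beside that figure stands a barrier of 13.0 kcal/mol in electronic energy above the complex of the two partners at ωB97M-V/def2-TZVP//B3LYP-D3(BJ)/def2-SVP in the gas phase.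

A place in per cent is one measure only, and a sceptic wants a second. Is this transition state early or late? Early or late is judged here by the bond orders: on average the two forming bonds have come 20% of their way at the transition state (early under 40%, late over 60%), which makes it early; the place on the way, in per cent of the stretch, is a second measure. At that same saddle point, has C7-C6 or C5-C2 come further? C7-C6 and C5-C2 are about equally far along at the transition state.

One point on the path proves little, so turn to the atoms C5 and C2, and to C7 and C6, further along. What separates each pair here, and what is the energy? 50% of the way along the stretch of the path in which the bonds change, the electronic energy at B3LYP-D3(BJ)/def2-SVP in the gas phase lies 0.4 kcal/mol below the complex of the two partners; C5-C2 measures 2.16 Å (bond order 0.57), C7-C6 measures 2.18 Å (0.56).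

Do C5-C2 and C7-C6 really change together, or one after the other? Along the path C7-C6 and C5-C2 change together. And at what place on the path is each of them midway through its change? C7-C6 has made half of its change by 47% of the stretch of the path in which the bonds change, and C5-C2 has made half of its change by 50% of that stretch.

Where do C5 and C2, and C7 and C6, stand close to the far edge of the stretch? 98% of the way along the stretch of the path in which the bonds change, the electronic energy at B3LYP-D3(BJ)/def2-SVP in the gas phase lies 73.1 kcal/mol below the complex of the two partners; C5-C2 measures 1.59 Å (bond order 1.03), C7-C6 measures 1.64 Å (0.96).

From the point at 98% of that stretch the energy has 16.7 kcal/mol yet to fall to the minimum at the product end of the path. The calculation gives a -89.8 kcal/mol reaction energy in electronic energy between the minima at the two ends of the path at B3LYP-D3(BJ)/def2-SVP in the gas phase.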